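`COC(=O)[C@:6]12C[C@](C)(SC)[C@H:4]([CH:2]=[N:9]1)[N:8]=[N:5]2`

Start with what you can see on the drawing. C6 carries the ester group and a methylene neighbour, and it is bonded to N9 and N5. C4 carries a hydrogen, and beside it stands the quaternary carbon with its methyl and methylthio groups. N5 and N8 form a double-bonded bridge between C6 and C4, while C2 is double-bonded to N9.

You can write the step like this: `COC(=O)[C@:6]12C[C@](C)(SC)[C@H:4]([CH:2]=[N:9]1)[N:8]=[N:5]2>>COC(=O)[C:6]1=[N:9][CH:2]=[CH:4][C@@](C)(SC)C1.[N:8]#[N:5]`

The step drawn here, read from left to right, is a retro-Diels-Alder loss of dinitrogen from the bicyclic adduct of an azine and an alkene.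

Which bonds change? C6-N5 breaks and N8-C4 breaks, so the N5-N8 unit leaves as dinitrogen. C6-N9 rises to a double bond, C4-C2 rises to a double bond, N5-N8 rises to a triple bond, and C2-N9 drops to a single bond.

What should you look for in the energies? The forecaster reasoned that an azo-bridged bicycle of this kind would lose nitrogen readily. The forecaster argued that the ester group on C6 would help by conjugation with the developing double bond to N9. It expected the step to run downhill, because dinitrogen would form and the ring would gain conjugation.

A word on the terms: barriers are counted from the reactant at its lowest located minimum; unless something else is named they are given in electronic energy, in the gas phase, at ωB97M-V/def2-TZVP//B3LYP-D3(BJ)/def2-SVP. How high is the barrier, then? The calculation arrives at an 8.9 kcal/mol barrier in electronic energy above the reactant at its lowest located minimum at ωB97M-V/def2-TZVP//B3LYP-D3(BJ)/def2-SVP in the gas phase. The blind forecast of 17.0 kcal/mol for the barrier in electronic energy above the reactant at its lowest located minimum at ωB97M-V/def2-TZVP//B3LYP-D3(BJ)/def2-SVP in the gas phase lies 8.1 kcal/mol over the calculated value.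

Now walk through the kinds of energy. Zero-point energy brings you to a 7.4 kcal/mol barrier in electronic energy with zero-point energy above the reactant at its lowest located minimum at ωB97M-V/def2-TZVP//B3LYP-D3(BJ)/def2-SVP in the gas phase. Enthalpy gives a 7.5 kcal/mol barrier in enthalpy above the reactant at its lowest located minimum at ωB97M-V/def2-TZVP//B3LYP-D3(BJ)/def2-SVP in the gas phase. Next comes a 7.6 kcal/mol barrier in free energy (harmonic, 1 atm) above the reactant at its lowest located minimum at ωB97M-V/def2-TZVP//B3LYP-D3(BJ)/def2-SVP in the gas phase.

What is the treatment of low modes after Grimme? Each vibration's entropy is placed between that of a harmonic oscillator and that of a free rotor, the softer vibration standing closer to the rotor, while zero-point energy and enthalpy stay harmonic. With that treatment you have a 7.4 kcal/mol barrier in free energy (low modes after Grimme, 1 atm) above the reactant at its lowest located minimum at ωB97M-V/def2-TZVP//B3LYP-D3(BJ)/def2-SVP in the gas phase.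

Then take the standard state. The harmonic treatment comes to a 7.6 kcal/mol barrier in free energy (harmonic, 1 M) above the reactant at its lowest located minimum at ωB97M-V/def2-TZVP//B3LYP-D3(BJ)/def2-SVP in the gas phase. The treatment after Grimme comes to a 7.4 kcal/mol barrier in free energy (low modes after Grimme, 1 M) above the reactant at its lowest located minimum at ωB97M-V/def2-TZVP//B3LYP-D3(BJ)/def2-SVP in the gas phase.

What does the method do? Keeping the structures of the saddle point and of the minima on both sides as B3LYP-D3(BJ)/def2-SVP gave them, the barrier in electronic energy above the reactant at its lowest located minimum in the gas phase is 5.1 kcal/mol at B3LYP-D3(BJ)/def2-SVP, 4.0 kcal/mol at B3LYP-D3(BJ)/def2-TZVP, 8.3 kcal/mol at PBE0-D3(BJ)/def2-SVP and 8.9 kcal/mol at ωB97M-V/def2-TZVP. Take the basis set: going from B3LYP-D3(BJ)/def2-SVP to B3LYP-D3(BJ)/def2-TZVP//B3LYP-D3(BJ)/def2-SVP, in electronic energy in the gas phase, lowers the barrier, counted from the reactant at its lowest located minimum, by 1.1 kcal/mol. Now swap the functional: going from B3LYP-D3(BJ)/def2-SVP to PBE0-D3(BJ)/def2-SVP//B3LYP-D3(BJ)/def2-SVP, in electronic energy in the gas phase, raises the barrier, counted from the reactant at its lowest located minimum, by 3.2 kcal/mol.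

And a solvent? Going from the gas phase to a conductor-like polarizable continuum model of acetonitrile at B3LYP-D3(BJ)/def2-SVP, in electronic energy, raises the barrier, counted from the reactant at its lowest located minimum, by 1.7 kcal/mol. The second model gives its own answer: going from the gas phase to the SMD (solvation model based on density) continuum model of acetonitrile at B3LYP-D3(BJ)/def2-SVP, in electronic energy, raises the barrier, counted from the reactant at its lowest located minimum, by 2.0 kcal/mol. Turn to the other solvent: going from the gas phase to a conductor-like polarizable continuum model of toluene at B3LYP-D3(BJ)/def2-SVP, in electronic energy, moves the barrier, counted from the reactant at its lowest located minimum, by 0.9 kcal/mol, which counts as about the same. Going from the gas phase to the SMD (solvation model based on density) continuum model of toluene at B3LYP-D3(BJ)/def2-SVP, in electronic energy, moves the barrier, counted from the reactant at its lowest located minimum, by 0.8 kcal/mol, which counts as about the same.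

Where does the step lead? The path shows a reaction energy in electronic energy between the minima at the two ends of the path at B3LYP-D3(BJ)/def2-SVP in the gas phase that comes to -42.0 kcal/mol. The step has a reaction energy in electronic energy between the minima at the two ends of the path at ωB97M-V/def2-TZVP//B3LYP-D3(BJ)/def2-SVP in the gas phase that comes to -41.6 kcal/mol. The two sides show a reaction energy in electronic energy between the separate, relaxed molecules of the two sides at ωB97M-V/def2-TZVP//B3LYP-D3(BJ)/def2-SVP in the gas phase that comes to -39.1 kcal/mol. The blind forecast of -47.0 kcal/mol for the reaction energy in electronic energy between the separate, relaxed molecules of the two sides at ωB97M-V/def2-TZVP//B3LYP-D3(BJ)/def2-SVP in the gas phase lies 7.9 kcal/mol under the calculated value.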